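`COC[C:6](COC)=[N+:7]([O-])[O-].C[CH:1]=[O:3]`

I start at the two reacting carbons. C6 carries two methoxymethyl groups and a double bond to N7. N7 is drawn with a positive charge and bears two oxygens, each drawn with a negative charge. C1 carries a methyl group and a hydrogen, and its double bond goes to O3.

The step as drawn runs `COC[C:6](COC)=[N+:7]([O-])[O-].C[CH:1]=[O:3]>>COC[C:6](COC)([N+:7](=O)[O-])[C@@H:1](C)[O-:3]`.

The step drawn here, read from left to right, is an addition of a nitronate to an aldehyde, the carbon-carbon step of the Henry reaction.

I read the two sides against each other. C6-C1 forms. C6-N7 drops to a single bond, and the bond from N7 to one of its oxygens rises to a double bond. C1-O3 drops to a single bond, and O3 ends with a negative charge. C6 ends with four single bonds: two to the methoxymethyl groups, one to N7 and one to C1.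

That settles the drawing, and now I have questions. How high is the saddle point between the two sides? Does that height stay one number when I change the kind of energy? What do other levels say on the same geometries? Where does the step end?

I fix my ground before any number. Barriers are counted from the separated molecules; unless something else is named they are given in electronic energy, in a conductor-like polarizable continuum model of dimethyl sulfoxide, at ωB97M-V/def2-TZVP//B3LYP-D3(BJ)/ma-def2-SVP (with p functions on hydrogen); the geometries were optimised in that medium too.

I start from a 3.8 kcal/mol barrier in electronic energy above the separated molecules at ωB97M-V/def2-TZVP//B3LYP-D3(BJ)/ma-def2-SVP (with p functions on hydrogen) in a conductor-like polarizable continuum model of dimethyl sulfoxide. Now I hold on to this saddle point and change only the way I count its energy. Zero-point energy is my next stop, and there the step has a 6.2 kcal/mol barrier in electronic energy with zero-point energy above the separated molecules at ωB97M-V/def2-TZVP//B3LYP-D3(BJ)/ma-def2-SVP (with p functions on hydrogen) in a conductor-like polarizable continuum model of dimethyl sulfoxide. Enthalpy comes next, with a 5.3 kcal/mol barrier in enthalpy above the separated molecules at ωB97M-V/def2-TZVP//B3LYP-D3(BJ)/ma-def2-SVP (with p functions on hydrogen) in a conductor-like polarizable continuum model of dimethyl sulfoxide. Then free energy, where the calculation finds a 19.5 kcal/mol barrier in free energy (harmonic, 1 atm) above the separated molecules at ωB97M-V/def2-TZVP//B3LYP-D3(BJ)/ma-def2-SVP (with p functions on hydrogen) in a conductor-like polarizable continuum model of dimethyl sulfoxide.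

The treatment after Grimme gives each vibration an entropy between that of a harmonic oscillator and that of a free rotor, the softer the vibration the closer to the rotor, while zero-point energy and enthalpy stay harmonic. With that treatment I arrive at a 19.4 kcal/mol barrier in free energy (low modes after Grimme, 1 atm) above the separated molecules at ωB97M-V/def2-TZVP//B3LYP-D3(BJ)/ma-def2-SVP (with p functions on hydrogen) in a conductor-like polarizable continuum model of dimethyl sulfoxide.

Next I change the standard state. The harmonic count then comes to a 17.6 kcal/mol barrier in free energy (harmonic, 1 M) above the separated molecules at ωB97M-V/def2-TZVP//B3LYP-D3(BJ)/ma-def2-SVP (with p functions on hydrogen) in a conductor-like polarizable continuum model of dimethyl sulfoxide. With Grimme's low modes on that standard state, I reach a 17.5 kcal/mol barrier in free energy (low modes after Grimme, 1 M) above the separated molecules at ωB97M-V/def2-TZVP//B3LYP-D3(BJ)/ma-def2-SVP (with p functions on hydrogen) in a conductor-like polarizable continuum model of dimethyl sulfoxide.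

I go back to electronic energy and change the level of theory. On the geometries optimised at B3LYP-D3(BJ)/ma-def2-SVP (with p functions on hydrogen), the saddle point's and those of the minima on both sides, the barrier in electronic energy above the separated molecules in a conductor-like polarizable continuum model of dimethyl sulfoxide comes to 4.4 kcal/mol at B3LYP-D3(BJ)/ma-def2-SVP (with p functions on hydrogen), 3.5 kcal/mol at M06-2X/def2-TZVP, 2.4 kcal/mol at PBE0-D3(BJ)/def2-TZVP and 3.8 kcal/mol at ωB97M-V/def2-TZVP.

One question is left: where does the step lead? The step ends on a reaction energy of 9.3 kcal/mol in electronic energy between the minima at the two ends of the path at B3LYP-D3(BJ)/ma-def2-SVP (with p functions on hydrogen) in a conductor-like polarizable continuum model of dimethyl sulfoxide. The path closes on a reaction energy of 6.6 kcal/mol in electronic energy between the minima at the two ends of the path at ωB97M-V/def2-TZVP//B3LYP-D3(BJ)/ma-def2-SVP (with p functions on hydrogen) in a conductor-like polarizable continuum model of dimethyl sulfoxide.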